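What can be read off the drawing before anything is computed? Take the 3-nitrophenyl member as a reaction: `O=[N+]([O-])c1cccc([C@H:3]2[CH:2]=[CH:4][CH2:5][S@@:6](=O)[O:1]2)c1>>O=[N+]([O-])c1cccc(/[CH:3]=[CH:2]/[CH:4]=[CH2:5])c1.O=[S:6]=[O:1]`. Its reactant is a ring of six atoms, O1, C3, C2, C4, C5 and S6, with a double bond between C2 and C4 and a second oxygen on S6. The bonds C3-O1 and C5-S6 break, sulfur dioxide leaves, and a diene stays behind with the group on its end carbon C3. C2-C3, C5-C4 and O1-S6 rise to double bonds, and C4-C2 drops to a single bond. The 3-nitrophenyl group sits directly on C3, an atom that loses a bond, and its nitro group lies further off on the phenyl ring. The other member, `O=[S@]1CC=C[C@@H](c2ccoc2)O1`, differs in one place: a 3-furyl group stands on that same atom.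

What should such a swap do? The forecaster reasoned that C3 would take up positive charge as the carbon-oxygen bond stretched. It reasoned that the 3-furyl group would feed electron density into C3. The nitro group of the other member would pull electron density away from that atom. The forecaster expected the 3-furyl member to have the lower barrier by a clear margin.

Unless something else is named, an energy here is an electronic energy at ωB97M-V/def2-TZVP on geometries from B3LYP-D3(BJ)/def2-SVP in the gas phase, and a barrier is counted from the reactant at its lowest located minimum. The blind forecast that the 3-furyl member would have the lower barrier holds: the barrier in electronic energy above the reactant at its lowest located minimum at ωB97M-V/def2-TZVP//B3LYP-D3(BJ)/def2-SVP in the gas phase for the 3-furyl member, 19.2 kcal/mol, is lower than that for the 3-nitrophenyl member, 20.7 kcal/mol. How wide is the gap? The barrier in electronic energy above the reactant at its lowest located minimum at ωB97M-V/def2-TZVP//B3LYP-D3(BJ)/def2-SVP in the gas phase of the 3-furyl member lies 1.5 kcal/mol below that of the 3-nitrophenyl member. On that width, the blind forecast of 2.0 kcal/mol for the gap by which the 3-furyl member would lie below the other, both barriers taken in electronic energy above the reactant at its lowest located minimum at ωB97M-V/def2-TZVP//B3LYP-D3(BJ)/def2-SVP in the gas phase, came out 0.5 kcal/mol too large, which counts as a hit.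

A gap between two barriers leaves the structures behind it open. What has to be known next is what each transition state looks like. The group sits on C3. The bond to ask about next is C3-O1. The bond orders are of Wiberg's kind, in the IAO basis, at B3LYP-D3(BJ)/def2-SVP. The optimised structures have lengths of 2.20 Å for C5-S6 and 1.96 Å for C3-O1 at the transition state of the 3-nitrophenyl member, and lengths of 2.13 Å for C5-S6 and 1.96 Å for C3-O1 at the transition state of the 3-furyl member. The two members are about the same in the C3-O1 distance and the mean share of their change in bond order that the two breaking bonds have made, all at the transition state.

How evenly do the two breaking bonds change in each member? The synchronicity at the transition state of the 3-furyl member, 0.84, is smaller than that at the transition state of the 3-nitrophenyl member, 0.90. C3-O1 is further along than C5-S6 at the transition state of the 3-furyl member. Where on the path does each saddle point stand? The transition state is central in both members. Do the ends of the step differ? The reaction energy in electronic energy between the separate, relaxed molecules of the two sides at ωB97M-V/def2-TZVP//B3LYP-D3(BJ)/def2-SVP in the gas phase for the 3-nitrophenyl member, 5.5 kcal/mol, and that for the 3-furyl member, 5.2 kcal/mol, are about the same. One more check on the two barriers. The barrier in electronic energy above the reactant at its lowest located minimum at B3LYP-D3(BJ)/def2-SVP in the gas phase for the 3-furyl member, 16.0 kcal/mol, is lower than that for the 3-nitrophenyl member, 17.2 kcal/mol.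

That leaves the remaining breaking bond. C5-S6 at the transition state of the 3-furyl member, 2.13 Å, is shorter than that bond at the transition state of the 3-nitrophenyl member, 2.20 Å. Does this distance go along with the barrier in this pair?

In this pair the lower barrier in electronic energy above the reactant at its lowest located minimum at ωB97M-V/def2-TZVP//B3LYP-D3(BJ)/def2-SVP in the gas phase goes with the shorter C5-S6 distance at the transition state.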